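`C[O:3][C:1]Cc1ccc(F)cc1.C[SiH3:7]`

Let us start with what sits on the reacting atoms. C1 carries a methoxy group through O3 and a methylene group that leads on to a para-fluorophenyl ring, and it carries no hydrogen of its own. Si7 carries a methyl group and three hydrogens, one of which is H7. The whole change on the board is `C[O:3][C:1]Cc1ccc(F)cc1.C[SiH3:7]>>C[O:3][C@@H:1](Cc1ccc(F)cc1)[SiH2:7]C`. As drawn, from left to right, this step is an insertion of a singlet carbene into the Si-H bond of a hydrosilane. Two bonds form, C1-Si7 and C1-H7, and one breaks, Si7-H7. In the product, C1 bears the methoxy group, the methylene group, the silicon and the former H7.

The saddle point and the minima on both sides of it are optimised at B3LYP-D3(BJ)/def2-SVP in the gas phase, and every other level here is a single point on those geometries. So what is open for us? How high is the barrier at each level, and how far does the number differ when we leave the level of the geometry? One convention for the board: unless something else is named, an energy here is an electronic energy at B3LYP-D3(BJ)/def2-SVP in the gas phase, and a barrier is counted from the complex of the two partners.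

We begin with the dispersion term. At B3LYP-D3(BJ)/def2-SVP, in electronic energy, the D3(BJ) dispersion term lowers the barrier, counted from the complex of the two partners, by 2.3 kcal/mol. Now we change functional and basis set together. In electronic energy in the gas phase, the change from B3LYP-D3(BJ)/def2-SVP to M06-2X/def2-TZVP//B3LYP-D3(BJ)/def2-SVP moves the barrier, counted from the complex of the two partners, by 0.4 kcal/mol, which counts as about the same. Keeping that basis set, we change the functional once more. In electronic energy in the gas phase, the change from B3LYP-D3(BJ)/def2-SVP to PBE0-D3(BJ)/def2-TZVP//B3LYP-D3(BJ)/def2-SVP lowers the barrier, counted from the complex of the two partners, by 2.8 kcal/mol. Then comes a third functional, with a basis set from another family. In electronic energy in the gas phase, the change from B3LYP-D3(BJ)/def2-SVP to ωB97X-D/6-311+G(d,p)//B3LYP-D3(BJ)/def2-SVP raises the barrier, counted from the complex of the two partners, by 2.1 kcal/mol.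

With those shifts on the board, what are the barriers themselves? The barrier in electronic energy above the complex of the two partners in the gas phase, always with the saddle point and the minima on both sides as optimised at B3LYP-D3(BJ)/def2-SVP, comes to 3.1 kcal/mol at B3LYP-D3(BJ)/def2-SVP, 5.4 kcal/mol at B3LYP/def2-SVP, 3.5 kcal/mol at M06-2X/def2-TZVP, 0.3 kcal/mol at PBE0-D3(BJ)/def2-TZVP and 5.2 kcal/mol at ωB97X-D/6-311+G(d,p).

Now the two ends of the path, the complex and the product. At the level of the geometry, we write down a reaction energy in electronic energy between the minima at the two ends of the path at B3LYP-D3(BJ)/def2-SVP in the gas phase that comes to -62.5 kcal/mol. Beside it stands a reaction energy in electronic energy between the minima at the two ends of the path at B3LYP/def2-SVP//B3LYP-D3(BJ)/def2-SVP in the gas phase that comes to -59.9 kcal/mol. Then come a reaction energy in electronic energy between the minima at the two ends of the path at M06-2X/def2-TZVP//B3LYP-D3(BJ)/def2-SVP in the gas phase that comes to -62.8 kcal/mol and a reaction energy in electronic energy between the minima at the two ends of the path at PBE0-D3(BJ)/def2-TZVP//B3LYP-D3(BJ)/def2-SVP in the gas phase that comes to -65.0 kcal/mol. The series closes with a reaction energy in electronic energy between the minima at the two ends of the path at ωB97X-D/6-311+G(d,p)//B3LYP-D3(BJ)/def2-SVP in the gas phase that comes to -62.5 kcal/mol.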